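What happens to the barrier for losing carbon dioxide from this ring when a 3-chlorophenyl group is replaced by a 4-pyridyl group?

Let us begin with the drawing and take it one atom at a time: `O=[C:8]1[CH2:5][C@@H:6](c2cccc(Cl)c2)[O:3]1>>O=[C:8]=[O:3].Clc1cccc([CH:6]=[CH2:5])c1`. This is the 3-chlorophenyl member, and its reactant is a four-membered ring. The ring atoms are C8, C5, C6 and O3. C8 carries the carbonyl oxygen, C5 is a methylene group, and C6 carries one hydrogen and the aryl group. C5-C8 breaks and C6-O3 breaks. C8 and O3 leave as `O=C=O`, with C8-O3 rising to a double bond, and C5 and C6 stay behind in the alkene `[CH2:5]=[CH:6]c1cccc(Cl)c1`, where C5-C6 rises to a double bond.

The other member is `O=[C:8]1[CH2:5][C@H:6](c2ccncc2)[O:3]1`, and it gives `[CH2:5]=[CH:6]c1ccncc1`. Compare the two drawings and you will find that the change sits directly on C6, an atom that loses a bond. In the first member a chlorine stands meta to the attachment point on a benzene ring. In the second, a ring nitrogen stands para to the attachment point.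

Before any numbers, try reasoning from the structures alone, as a forecaster did. The forecaster pictured positive charge building on C6 in the transition state. It reasoned that the aryl group on C6 would decide the barrier. The forecaster expected the 3-chlorophenyl ring to stabilise that charge reasonably well. It thought the 4-pyridyl ring would be much more strongly electron-withdrawing and a poorer donor. The forecaster concluded that the 3-chlorophenyl member should have the lower barrier. It also guessed a value for the gap between the two barriers.

Now for the energies: what follows is electronic energy at ωB97M-V/def2-TZVP on geometries from B3LYP-D3(BJ)/def2-SVP in the gas phase wherever nothing else is named, with each barrier counted from the reactant at its lowest located minimum. The blind forecast that the 3-chlorophenyl member would have the lower barrier holds: the barrier in electronic energy above the reactant at its lowest located minimum at ωB97M-V/def2-TZVP//B3LYP-D3(BJ)/def2-SVP in the gas phase for the 4-pyridyl member, 42.0 kcal/mol, is higher than that for the 3-chlorophenyl member, 40.0 kcal/mol. On the size of the difference, the blind forecast of 2.5 kcal/mol for the gap by which the 3-chlorophenyl member would lie below the other, both barriers taken in electronic energy above the reactant at its lowest located minimum at ωB97M-V/def2-TZVP//B3LYP-D3(BJ)/def2-SVP in the gas phase, came out 0.5 kcal/mol too large, which counts as a hit. Going from one member to the other, the barrier in electronic energy above the reactant at its lowest located minimum at ωB97M-V/def2-TZVP//B3LYP-D3(BJ)/def2-SVP in the gas phase of the 3-chlorophenyl member lies 2.0 kcal/mol below that of the 4-pyridyl member.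

Next, look inside each transition state, and keep both bonds in view. The bond orders are of Wiberg's kind, in the IAO basis, at B3LYP-D3(BJ)/def2-SVP. Begin with the 4-pyridyl member, where the new group stands on C6: at the transition state of the 4-pyridyl member, C6-O3 is further along than C5-C8. Turning to the 3-chlorophenyl member, at the transition state of the 3-chlorophenyl member, C5-C8 is less advanced than C6-O3. Now set the two members next to each other: the two members are about the same in the mean share of their change in bond order that the two breaking bonds have made, the share of its change in bond order that C5-C8 has made, the share of its change in bond order that C6-O3 has made and the synchronicity, all at the transition state. As for the place of the saddle point on the path, the transition state is central in both members.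

The step ends with carbon dioxide and the alkene, and for that end of the path the reaction energy in electronic energy between the separate, relaxed molecules of the two sides at ωB97M-V/def2-TZVP//B3LYP-D3(BJ)/def2-SVP in the gas phase for the 4-pyridyl member, -10.2 kcal/mol, and that for the 3-chlorophenyl member, -9.9 kcal/mol, are about the same. Finally, see what the barriers look like at the level used for the geometries: the barrier in electronic energy above the reactant at its lowest located minimum at B3LYP-D3(BJ)/def2-SVP in the gas phase for the 3-chlorophenyl member, 33.1 kcal/mol, is lower than that for the 4-pyridyl member, 35.2 kcal/mol.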